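`COC(=O)[N-:9]/[N+:6](C)=[N:2]/C.C/[CH:8]=[CH:1]\C`

The ring in which the bonds change has five atoms, N2, N6 and N9 from one partner and C8 and C1 from the other, and the step as drawn is `COC(=O)[N-:9]/[N+:6](C)=[N:2]/C.C/[CH:8]=[CH:1]\C>>COC(=O)[N:9]1[N:6](C)[N:2](C)[C@H:8](C)[C@@H:1]1C`. As drawn, from left to right, this step is a 1,3-dipolar cycloaddition of an azimine to an alkene. In the left-hand molecule N9 carries the ester group and a formal negative charge, N6 carries a methyl group and a formal positive charge, and N2 carries a methyl group and a double bond to N6. The other molecule has a methyl group on C8 and another on C1. Two bonds form, N2-C8 and N9-C1, and these close the ring. N2-N6 drops to a single bond. C8-C1 drops to a single bond. The transition state of this path is exo. How high does that one saddle point stand? How does its height read from one kind of energy to the next, and what happens to it when the starting point of the count moves?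

For a common footing, the level is ωB97M-V/def2-TZVP//B3LYP-D3(BJ)/def2-SVP in the gas phase and the energies are given in electronic energy, unless something else is named; a barrier is counted from the separated molecules. The exo saddle point then shows a barrier of 11.1 kcal/mol in electronic energy above the separated molecules at ωB97M-V/def2-TZVP//B3LYP-D3(BJ)/def2-SVP in the gas phase. The zero-point correction gives a barrier of 12.6 kcal/mol in electronic energy with zero-point energy above the separated molecules at ωB97M-V/def2-TZVP//B3LYP-D3(BJ)/def2-SVP in the gas phase. The enthalpy of activation is the enthalpy difference between the transition state and the starting point, with zero-point and thermal energy included. In enthalpy the step has a barrier of 11.8 kcal/mol in enthalpy above the separated molecules at ωB97M-V/def2-TZVP//B3LYP-D3(BJ)/def2-SVP in the gas phase. Free energy is the next kind, with a barrier of 25.9 kcal/mol in free energy (harmonic, 1 atm) above the separated molecules at ωB97M-V/def2-TZVP//B3LYP-D3(BJ)/def2-SVP in the gas phase. The treatment of low modes is a further choice, and it gives a barrier of 26.1 kcal/mol in free energy (low modes after Grimme, 1 atm) above the separated molecules at ωB97M-V/def2-TZVP//B3LYP-D3(BJ)/def2-SVP in the gas phase. The standard state is the final choice, and the harmonic treatment comes out with a barrier of 24.0 kcal/mol in free energy (harmonic, 1 M) above the separated molecules at ωB97M-V/def2-TZVP//B3LYP-D3(BJ)/def2-SVP in the gas phase. With the low-mode treatment the same standard state carries a barrier of 24.2 kcal/mol in free energy (low modes after Grimme, 1 M) above the separated molecules at ωB97M-V/def2-TZVP//B3LYP-D3(BJ)/def2-SVP in the gas phase.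

Every number so far starts from the separated molecules. The two partners also form a complex, which offers a second zero. From that complex the calculation has a barrier of 18.0 kcal/mol in electronic energy above the complex of the two partners at ωB97M-V/def2-TZVP//B3LYP-D3(BJ)/def2-SVP in the gas phase. Free energy from the same zero appears as a barrier of 21.2 kcal/mol in free energy (harmonic, 1 M) above the complex of the two partners at ωB97M-V/def2-TZVP//B3LYP-D3(BJ)/def2-SVP in the gas phase. How far apart do the two zeros lie? Counted from the complex of the two partners the barrier in electronic energy at B3LYP-D3(BJ)/def2-SVP in the gas phase is 9.7 kcal/mol higher than counted from the separated molecules. Keep basis-set superposition in mind: with a double-zeta basis, partners that sit close use each other's basis functions, so the complex and the saddle point both come out a few kcal/mol too low relative to the separated molecules.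

Where does the step lead? The path ends with a reaction energy of -36.5 kcal/mol in electronic energy between the minima at the two ends of the path at ωB97M-V/def2-TZVP//B3LYP-D3(BJ)/def2-SVP in the gas phase. The geometry method has a reaction energy of -31.2 kcal/mol in electronic energy between the minima at the two ends of the path at B3LYP-D3(BJ)/def2-SVP in the gas phase.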